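`C[C:3](C)=[S+:5][O-:7].COC(OC)[C:9]#[C:1]C`

The ring of atoms in which the bonds change has five members at the saddle point, C3, S5, O7, C9 and C1, and the labels on the reaction as drawn mark them: `C[C:3](C)=[S+:5][O-:7].COC(OC)[C:9]#[C:1]C>>COC(OC)[C:9]1=[C:1](C)[C:3](C)(C)[S:5][O:7]1`. As drawn, from left to right, this step is a 1,3-dipolar cycloaddition of a sulfine (a thiocarbonyl oxide) to an alkyne.

Take the partners one at a time. I read the sulfine `C[C:3](C)=[S+:5][O-:7]` as a three-atom unit: C3 is double-bonded to S5, S5 carries a formal plus charge, and O7, on the sulfur, carries a formal minus charge. C3 bears two methyl groups and has no hydrogen on it. The alkyne `COC(OC)[C:9]#[C:1]C` is unsymmetrical. Its triple bond runs between C9 and C1. C1 bears a methyl group. C9 bears a carbon that holds two methoxy groups and one hydrogen, a dimethyl acetal carbon, and the bonds of that carbon stay as drawn.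

Now the ends have to meet. The ends of the three-atom unit are C3 and O7, and the ends of the triple bond are C1 and C9. An unsymmetrical alkyne offers two ways of pairing them, and the drawn product is the one with C3 joined to C1 and O7 joined to C9. Two bonds form: C3-C1, a new carbon-carbon bond, and O7-C9, a new carbon-oxygen bond. C3-S5 drops to a single bond. C1-C9 drops to a double bond. S5-O7 is drawn single on each side of the arrow. The formal charges on S5 and O7 are gone in the drawn product.

Read the product `COC(OC)[C:9]1=[C:1](C)[C:3](C)(C)[S:5][O:7]1` around its ring, which has five atoms: C3, S5, O7, C9, C1 and back to C3. C3 still bears its two methyl groups, C1 its methyl group, and C9 the acetal carbon. The new carbon-carbon bond therefore joins a carbon with two methyl groups to a carbon with one, and the new carbon-oxygen bond ends at the carbon that carries the acetal.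

A bond's progress is the share made of its change in Wiberg bond order from end to end of the path; the energies, electronic, in the gas phase, at B3LYP-D3(BJ)/def2-SVP, count from the complex of the two partners. This step's barrier is 24.8 kcal/mol and its reaction energy -48.1 kcal/mol. The saddle point in numbers: C3-C1 2.30 Å (bond order 0.31) and O7-C9 2.11 Å (bond order 0.31). The 405 steps of its class, computed alike, have a median of 30% for how far the two forming bonds have come at the saddle point, and eight of ten lie between 28% and 31%; here it is 30% on the mean: this step lies at that median. These steps split at their median reaction energy, -57.5 kcal/mol: the more downhill half has its saddle points at a median of 29%, the other half at 30%: in this class the two halves do not part clearly; this step is of the less downhill half. Beside two other classes computed alike, from the most downhill on, each with its median reaction energy and the median of how far the bonds have come at its saddle points: this step's own class, 405 steps: -57.5 kcal/mol, 30%; 36 steps of the kind a transfer of two hydrogens from an amine borane to an imine: -19.1 kcal/mol, 38%; 632 steps of the kind an electrocyclic ring opening of a cyclobutenone to a vinylketene: -1.5 kcal/mol, 59%. The def2-SVP basis is too small for the bonds of oxidised sulfur. With the geometries unchanged, a better level, ωB97M-V/def2-TZVP, gives this step a barrier of 31.1 kcal/mol and a reaction energy of -40.8 kcal/mol. At ωB97M-V/def2-TZVP the median reaction energy for this step's class would be about -50 kcal/mol in place of -57.5 kcal/mol.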